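`C[CH:6](C)[c:8]1[n:5][o:9][c:3](=O)[o:1]1`

Four bonds to watch today are C6-N5, C6-C8, N5-O9 and C3-O1, all in this reaction: `C[CH:6](C)[c:8]1[n:5][o:9][c:3](=O)[o:1]1>>C[CH:6](C)[N:5]=[C:8]=[O:1].O=[C:3]=[O:9]`. As drawn, from left to right, this step is a loss of carbon dioxide from a dioxazolone to an isocyanate (the Lossen type).

What do you have on the left? One molecule, built on a five-membered ring. Go round it and you meet C8, N5, O9, C3 and O1, with O1 bonded back to C8. C3 is bonded to both ring oxygens, O9 and O1, and carries a carbonyl oxygen outside the ring; that oxygen has no label. N5 and O9 share a ring bond, and N5 bears no substituent as drawn. C8 is bonded to N5 and O1, and it bears the one substituent of the ring, an isopropyl group attached through C6, the carbon with one hydrogen and two methyl groups.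

Which of the four bonds is new? C6-N5 forms, and it is the one bond that does. C6-C8, N5-O9 and C3-O1 break. Two of these, N5-O9 and C3-O1, are ring bonds, and with them the ring is gone. The third, C6-C8, is the bond that holds the isopropyl group on the ring. And what happens at C6? This carbon keeps its hydrogen and its two methyl groups and exchanges C8 for N5 as its partner. Two more bonds change their order: C8-O1 rises to a double bond, and O9-C3 rises to a double bond.

What stands on the right? Two molecules. In the isocyanate `C[CH:6](C)[N:5]=[C:8]=[O:1]`, N5 now bears the isopropyl group, and C8 has double bonds to N5 and O1. In carbon dioxide, `O=[C:3]=[O:9]`, C3 has double bonds to O9 and to its carbonyl oxygen.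

Counted from the reactant at its lowest located minimum; in this class one molecule passes through the saddle point; all at B3LYP-D3(BJ)/def2-SVP, geometries and harmonic frequencies too, as an ideal gas at 298.15 K and 1 atm. Added here are the changes in zero-point energy and thermal enthalpy and the entropy term, which is minus the temperature times the change in entropy. In electronic energy 37.2 kcal/mol, in free energy 33.2 kcal/mol: this reaction's correction comes to -4.0 kcal/mol. One molecule keeps its translation and nearly all its rotation: the entropy term alone comes to -1.5 kcal/mol. 233 reactions of the class are counted: their median correction is -4.2 kcal/mol, and four of five run from -4.8 kcal/mol to -3.7 kcal/mol; here it lies inside that range. A margin of 0.6 kcal/mol around the electronic barrier less 4.2 kcal/mol took in at least four in five of these reactions: keep it for a further reaction. Here: 33.0 kcal/mol with the median correction, 33.2 kcal/mol by the calculation: 0.2 kcal/mol apart, inside the margin.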